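Which bonds have to be made and broken in `C[Si](C)(C)[C:6]1=[C:1](Cl)[CH2:4][C:2](=[O:5])[CH2:7]1>>C[Si](C)(C)[C:6]([C:1](Cl)=[CH2:4])=[CH2:7].[C-:2]#[O+:5]`, and what can be said of its barrier?

As drawn, from left to right, this step is a cheletropic loss of carbon monoxide from a cyclic ketone to a diene.

Two bonds break, C4-C2 and C7-C2, and these are the two bonds that hold C2 in the ring. No bond forms between atoms that were apart in the reactant; every other change is a change of bond order among atoms that are already joined.

Now look at the reactant. It is a ring of five carbon atoms, running C6, C1, C4, C2, C7 and back to C6. C2 is the ketone carbon: it is double-bonded to O5 and carries no hydrogen. On either side of it stands a methylene group, C4 on one side and C7 on the other. The remaining two ring atoms, C1 and C6, are joined by the ring's one carbon-carbon double bond. C1 bears the chlorine atom and C6 bears the trimethylsilyl group. The carbon-chlorine bond and the carbon-silicon bond stand unchanged on both sides of the arrow.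

Along the chain, C4-C1 rises to a double bond, and C6-C7 rises to a double bond as well. C1-C6 drops to a single bond. C2-O5 rises to a triple bond, drawn with a negative charge on C2 and a positive charge on O5. What is new in the diene is an open chain of four carbons: C4 and C7 are now methylene ends, while C1 and C6, the two inner carbons, keep the chlorine atom and the trimethylsilyl group. C2 and O5 stand alone as carbon monoxide.

Geometries from B3LYP-D3(BJ)/def2-SVP; on them electronic energies in the gas phase, barriers from the reactant at its lowest located minimum.

Between B3LYP/def2-SVP and B3LYP-D3(BJ)/def2-SVP this step's barrier moves by -1.8 kcal/mol: from 56.1 kcal/mol to 54.3 kcal/mol.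

Over 378 steps of the class, computed alike, that change has a median of -1.1 kcal/mol; its middle eight tenths run from -1.8 kcal/mol to -0.6 kcal/mol: this step lies at the lower edge of that span.

What to allow for on a next step of this class computed alike: 0.7 kcal/mol around the barrier at B3LYP/def2-SVP with the class's median added, as in eight of ten or more of these steps.

This step's own sum, 55.0 kcal/mol, misses its barrier at B3LYP-D3(BJ)/def2-SVP by 0.7 kcal/mol: within the allowance.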